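`C[C:8]1=CC[CH:9]=[C:5](C)[O:1]1`

I start with the drawing. C8 carries a methyl group and is bound to O1. C5 carries a methyl group too, and it is also bound to O1. C9 is a ring carbon with one hydrogen, double-bonded to C5. The reaction as drawn is `C[C:8]1=CC[CH:9]=[C:5](C)[O:1]1>>C[C:8]1=CC[CH:9]1[C:5](C)=[O:1]`. On the left I count a ring of six atoms, with O1 in it. On the right a ring of four carbons holds C8 and C9. C5 sits outside that ring, still with its methyl group. The double bond at C8 stands in both drawings. I commit to four changes. C8-C9 forms. C8-O1 breaks. C5-O1 rises to a double bond. C5-C9 drops to a single bond.

Now for what one would expect from these structures. The forecaster reasoned that a concerted shift of C8 from O1 to C9 would be disfavoured by orbital symmetry. It reasoned that C8-O1 would therefore stretch far and change before C8-C9. The forecaster expected a two-stage path through a single saddle: C8-O1 would break and then the small ring would close. The forecaster argued that the ring of four carbons would cost more than the new carbonyl would repay. The step should then cost energy, and its transition state should come late. The forecaster reasoned that the methyl groups on C8 and C5 would lower the cost somewhat. From all this it guessed a figure for the barrier.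

I turn to the path. Unless something else is named, an energy here is an electronic energy at B3LYP-D3(BJ)/def2-SVP in the gas phase, and a barrier is counted from the minimum at the reactant end of the path. The charges are IAO charges and the bond orders are of Wiberg's kind, in the IAO basis. The atoms to watch are C8, O1 and C9. At 1% of the stretch of the path in which the bonds change the electronic energy at B3LYP-D3(BJ)/def2-SVP in the gas phase is 30.9 kcal/mol above the minimum at the reactant end of the path, with C8-C9 at 2.57 Å (bond order 0.00), C8-O1 at 1.54 Å (0.90).

Where does the transition state lie? The transition state lies at 52% of the stretch of the path in which the bonds change. I read C8-C9 and C8-O1 at that saddle. At 52% of the stretch of the path in which the bonds change the electronic energy at B3LYP-D3(BJ)/def2-SVP in the gas phase is 86.3 kcal/mol above the minimum at the reactant end of the path, with C8-C9 at 2.31 Å (bond order 0.38), C8-O1 at 2.11 Å (0.32). At 52% of that stretch the path is not yet at its end: the energy there lies 70.4 kcal/mol above the minimum at the product end of the path. The step has a 15.9 kcal/mol reaction energy in electronic energy between the minima at the two ends of the path at B3LYP-D3(BJ)/def2-SVP in the gas phase.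

How high is the climb? The calculation gives a barrier of 88.8 kcal/mol in electronic energy above the minimum at the reactant end of the path at ωB97M-V/def2-TZVP//B3LYP-D3(BJ)/def2-SVP in the gas phase. The path itself has a barrier of 86.3 kcal/mol in electronic energy above the minimum at the reactant end of the path at B3LYP-D3(BJ)/def2-SVP in the gas phase. The blind forecast of 48.0 kcal/mol for the barrier in electronic energy above the minimum at the reactant end of the path at B3LYP-D3(BJ)/def2-SVP in the gas phase came out 38.3 kcal/mol too low.

Do the two bonds at C8 change together or one after the other? At the transition state, C8-O1 is further along than C8-C9. I want the midpoint of each bond. C8-O1 is half changed at 42% of the stretch of the path in which the bonds change, and C8-C9 is half changed at 57% of that stretch. On the sequence, the blind forecast that C8-O1 would change before C8-C9 along the path has the numbers leaning in its favour: they put C8-O1 ahead, though not by enough on every measure for a firm call. As for the form of the path, the forecast that the path would run in two stages does not hold: the path runs in one stage. One matter remains for me, the position of the saddle. The blind forecast that the transition state would be late does not hold: judged by how far the bond changes have come at the transition state, 53% on average (under 40% early, over 60% late), the transition state is central; the per cent of the stretch says where it lies on the way, which is another measure.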